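Both reactions start from the nitrone `[CH2:6]=[N+:9]([O-:1])c1ccccc1`, whose N9 bears a phenyl group and a formal positive charge, whose O1 bears the formal negative charge and whose C6 is an unsubstituted methylene end. Its partner is either the alkene `C/[CH:8]=[CH:7]\CC#N` or the alkene `C/[CH:8]=[CH:7]\C(F)(F)F`; in each, C8 carries a methyl group and C7 carries the varied group. The two reactions as drawn are `c1ccc([N+:9](=[CH2:6])[O-:1])cc1.C/[CH:8]=[CH:7]\CC#N>>C[C@@H:8]1[O:1][N:9](c2ccccc2)[CH2:6][C@@H:7]1CC#N` and `c1ccc([N+:9](=[CH2:6])[O-:1])cc1.C/[CH:8]=[CH:7]\C(F)(F)F>>C[C@@H:8]1[O:1][N:9](c2ccccc2)[CH2:6][C@@H:7]1C(F)(F)F`. Two bonds form, C6-C7 and O1-C8, and the ring thus closed holds five atoms: O1, N9, C6, C7 and C8. C6-N9 drops to a single bond, and C7-C8 drops to a single bond as well.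

The one change sits on an atom that gains a bond: C7 carries a trifluoromethyl group in one member and a cyanomethyl group in the other. In the trifluoromethyl member three fluorine atoms stand on the carbon attached to C7; in the cyanomethyl member a methylene stands between C7 and the cyano group.

The forecaster reasoned that the trifluoromethyl group would draw electron density out of the double bond right at a reacting carbon. It reasoned that this should lower the empty orbital of the alkene and leave C8 the better site for the nitrone oxygen. The forecaster expected the fluorinated carbon to stabilise the partial negative charge next to C7. The cyano group would act only through an extra bond, and the forecaster judged its effect on the double bond to be muted. The forecaster concluded that the trifluoromethyl member should have the lower barrier and that the two barriers should differ by a clear margin.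

Unless something else is named, an energy here is an electronic energy at ωB97M-V/def2-TZVP on geometries from B3LYP-D3(BJ)/def2-SVP in the gas phase and a barrier is counted from the separated molecules. The blind forecast that the trifluoromethyl member would have the lower barrier holds: the barrier in electronic energy above the separated molecules at ωB97M-V/def2-TZVP//B3LYP-D3(BJ)/def2-SVP in the gas phase for the trifluoromethyl member, 6.4 kcal/mol, is lower than that for the cyanomethyl member, 7.7 kcal/mol. Turning to the size of the difference, the blind forecast of 2.0 kcal/mol for the gap by which the trifluoromethyl member would lie below the other, both barriers taken in electronic energy above the separated molecules at ωB97M-V/def2-TZVP//B3LYP-D3(BJ)/def2-SVP in the gas phase, came out 0.7 kcal/mol too large, which counts as a hit. In the calculation, the barrier in electronic energy above the separated molecules at ωB97M-V/def2-TZVP//B3LYP-D3(BJ)/def2-SVP in the gas phase of the cyanomethyl member lies 1.3 kcal/mol above that of the trifluoromethyl member.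

Each transition state has the endo shape, with a ring of five reacting atoms. The group was changed on C7. The bond that reaches this atom from the nitrone is C6-C7, and in the optimised structures C6-C7 at the transition state of the trifluoromethyl member, 2.23 Å, is longer than that bond at the transition state of the cyanomethyl member, 2.18 Å. The other new bond joins the oxygen to the methyl-bearing carbon, and O1-C8 at the transition state of the cyanomethyl member, 2.18 Å, is longer than that bond at the transition state of the trifluoromethyl member, 2.14 Å.

The bond orders are of Wiberg's kind, in the IAO basis, at B3LYP-D3(BJ)/def2-SVP. Read on that scale, the two members are about the same in the share of its change in bond order that C6-C7 has made and the share of its change in bond order that O1-C8 has made, all at the transition state. At the transition state of the trifluoromethyl member, C6-C7 and O1-C8 are about equally far along. The transition state is early in both members.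

The step ends in the closed ring, and the reaction energy in electronic energy between the separate, relaxed molecules of the two sides at ωB97M-V/def2-TZVP//B3LYP-D3(BJ)/def2-SVP in the gas phase for the trifluoromethyl member, -40.7 kcal/mol, and that for the cyanomethyl member, -40.8 kcal/mol, are about the same. At the level that supplied the geometries, the calculation finds that the barrier in electronic energy above the separated molecules at B3LYP-D3(BJ)/def2-SVP in the gas phase for the trifluoromethyl member, -0.5 kcal/mol, is lower than that for the cyanomethyl member, 1.3 kcal/mol.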